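On seeing `C=C/[CH:1]=[N+:7](\C)[CH2-:9].COC[C:8]#[CH:6]>>C=C[C@@H:1]1[N:7](C)[CH2:9][C:8](COC)=[CH:6]1`, the forecaster thought first about the different character of the two ends C1 and C9. The step drawn here, read from left to right, is a 1,3-dipolar cycloaddition of an azomethine ylide to an alkyne. Partner A is `C=C/[CH:1]=[N+:7](/[CH2-:9])C`, which bears C1, N7 and C9, and partner B is `[CH:6]#[C:8]COC`, which bears C6 and C8.

The drawing can be read from left to right. N7 carries a methyl group and stands between C1 and C9, with a formal plus charge on N7 and a formal minus charge on C9. C1 carries the vinyl group and one hydrogen, while C9 is a plain methylene end. In partner B, C6 is the end of the triple bond and carries only hydrogen, and C8 carries the methoxymethyl group. Two bonds form, C1-C6 and C9-C8. The product ring holds five atoms: C1, N7, C9, C8 and C6. In that ring C1-N7 has dropped to a single bond, and C6 and C8 are joined by a double bond.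

The forecaster reasoned that C9 should carry most of the negative charge. It expected the vinyl group to spread charge away from C1 and to make that end the less open one. The forecaster argued that C6 must bend its hydrogen back as it bonds. From these points one would expect C9-C8 to be the shorter forming bond at the saddle point and C1-C6 the longer one. The forecaster pictured both forming bonds as still long compared with their final single-bond lengths. It expected the alkyne to be only slightly bent at that point. The forecaster concluded that the transition state should be early. For the height of the hill, the forecaster judged partner A to be electron rich and unstabilized. It expected the filled orbital of partner A to meet the empty orbital of partner B. It also reasoned that the vinyl group should steady partner A slightly. The forecaster inferred its figure for the barrier from those points.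

Now the calculation. Unless something else is named, barriers are counted from the separated molecules and given in electronic energy, in the gas phase, at ωB97M-V/def2-TZVP//B3LYP-D3(BJ)/def2-SVP.

The two partners can settle into a complex, and from there the calculation has a barrier of 3.9 kcal/mol at ωB97M-V/def2-TZVP//B3LYP-D3(BJ)/def2-SVP in the gas phase, in electronic energy, above the complex of the two partners. From the partners apart, the figure is a barrier of -1.5 kcal/mol at ωB97M-V/def2-TZVP//B3LYP-D3(BJ)/def2-SVP in the gas phase, in electronic energy, above the separated molecules. The blind forecast of 11.0 kcal/mol for the barrier in electronic energy above the separated molecules at ωB97M-V/def2-TZVP//B3LYP-D3(BJ)/def2-SVP in the gas phase proved 12.5 kcal/mol too high. The minus sign means that the saddle point lies below the separated molecules, which first bind to a complex 5.4 kcal/mol below them.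

For the step as a whole, the computed balance is a reaction energy of -84.4 kcal/mol at ωB97M-V/def2-TZVP//B3LYP-D3(BJ)/def2-SVP in the gas phase, in electronic energy, between the separate, relaxed molecules of the two sides. Both partners have to change shape to reach the saddle point, and that cost can be read partner by partner. The electronic distortion energy of partner A at B3LYP-D3(BJ)/def2-SVP in the gas phase, 5.4 kcal/mol, and that of partner B, 5.7 kcal/mol, are about the same. Set beside that cost stands an electronic interaction energy of -14.3 kcal/mol between the two distorted partners at the transition state at B3LYP-D3(BJ)/def2-SVP in the gas phase. The frontier orbitals of the pair are next, with the HOMO of partner A at -4.2 eV at B3LYP-D3(BJ)/def2-SVP and the LUMO of partner B at 0.6 eV at B3LYP-D3(BJ)/def2-SVP. Looking across the pair, the gap from the HOMO of partner A to the LUMO of partner B at B3LYP-D3(BJ)/def2-SVP, 4.7 eV, is smaller than the gap from the HOMO of partner B to the LUMO of partner A at B3LYP-D3(BJ)/def2-SVP, 6.5 eV.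

Then comes the shape of the saddle point itself, which has a single imaginary frequency of 287i cm-1. The path has a single stage. The optimised structure shows a C1-C6 distance of 2.45 Å at the transition state. The forecast of 2.45 Å for C1-C6 proved exactly right, which counts as a hit. For the other forming bond the saddle point shows a C9-C8 distance of 2.43 Å. The forecast of 2.25 Å for C9-C8 proved 0.18 Å too short. In the closed ring the calculation has a C1-C6 distance of 1.51 Å at the product end of the path and a C9-C8 distance of 1.51 Å.

Distances are one measure, and the electrons give another. By bond order is meant the Wiberg bond order in the IAO basis, by charge the IAO charge, at B3LYP-D3(BJ)/def2-SVP. The two new links come with a bond order of 0.20 for C1-C6 at the transition state and a bond order of 0.22 for C9-C8. In the old framework the calculation has a bond order of 1.28 for C1-N7, a bond order of 2.61 for C6-C8 and a bond order of 1.33 for N7-C9. Charge also moves between the partners: partner A has given up 0.13 e of charge at the transition state, and partner B has taken up 0.13 e of charge at the transition state. Over the saddle point itself, C1-C6 makes up 41% of the stretching of the two forming bonds in the imaginary mode, and C9-C8 makes up 59% of the stretching of the two forming bonds in the imaginary mode. The structure has a synchronicity of 0.96 at the transition state. At the transition state, C9-C8 and C1-C6 are about equally far along. C1-C6 has made 19% of its change in bond order at the transition state, and C9-C8 has made 20% of its change in bond order. The blind forecast that the transition state would be early holds: the saddle point is early.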